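The bonds to make and break can be read off the labels in `C[CH:3](C(N)(N)[C:1](O)=[O:9])[CH2:8][OH:4]>>C[CH:3]1C(N)(N)[C:1]1(O)[OH:9].[O:4]=[CH2:8]`: C3-C1 and O9-H4 form, C3-C8 and O4-H4 break. Sorted by what happens to the bonds, this step stands with steps that start from one molecule, from two public data sets, recomputed alike, in which likewise a carbon-carbon bond forms, a hydrogen-oxygen bond forms, a carbon-carbon bond breaks, a hydrogen-oxygen bond breaks, a carbon-oxygen single bond becomes a double bond and a carbon-oxygen double bond becomes a single bond. The sorting looks at the changing bonds and at which of them share an atom, at nothing beyond in the molecule; the members hold up to 10 non-hydrogen atoms.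

The reactant `C[CH:3]([CH2:8][OH:4])C(N)(N)[C:1](=[O:9])O` is an open-chain carboxylic acid with no ring and no formal charge on any atom. Its chain runs from the acid carbon C1 through an unlabelled carbon to C3 and on to C8. C1 carries the hydroxyl group of the acid and the doubly bonded O9. The unlabelled carbon bears two amino groups and no hydrogen, and it is the neighbour that C1 and C3 share. C3 bears a methyl group and one hydrogen, and it holds the hydroxymethyl arm through C8. In that arm C8 is a methylene carbon and O4 is the alcohol oxygen, with H4 on it. C8-O4 rises to a double bond, and C1-O9 drops to a single bond. H4 is the one hydrogen that changes partner, from O4 to O9. At the saddle point the reacting atoms C3, C1, O9, H4, O4 and C8 form a ring of six atoms. One molecule gives two. New in `C[CH:3]1C(N)(N)[C:1]1(O)[OH:9]` is a three-membered carbon ring made of C3, C1 and the diamino carbon, and C1 now bears two hydroxyl groups, one of them O9 with the former H4. The other product, `[CH2:8]=[O:4]`, is formaldehyde, with C8 as its carbon and O4 as its oxygen.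

Electronic energies in the gas phase, barriers from the minimum at the reactant end of the path; both levels on geometries from B3LYP-D3(BJ)/def2-SVP. From M06-2X/def2-TZVP to ωB97M-V/def2-TZVP this step's barrier goes from 73.3 kcal/mol to 75.4 kcal/mol: by +2.1 kcal/mol. Of its class 178 steps are computed alike: for them that move has a median of +0.4 kcal/mol, and eight of ten lie between -0.5 kcal/mol and +2.2 kcal/mol: this step lies inside that span. A small median move, +0.4 kcal/mol: the allowance is what to mind; what carries over to a next step computed alike is the barrier at M06-2X/def2-TZVP plus the class's median, with an allowance of 1.8 kcal/mol, as an estimate of the barrier at ωB97M-V/def2-TZVP: it held in eight of ten or more of these steps. Left as it stands, this step's 73.3 kcal/mol at M06-2X/def2-TZVP lies 2.1 kcal/mol from its barrier at ωB97M-V/def2-TZVP; once the median is added the distance is 1.7 kcal/mol (the sum: 73.7 kcal/mol): within the allowance. The 178 steps counted include this step.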